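`C[N+:6]([C-:5](c1cccc(C(F)(F)F)c1)[CH:2]=[CH2:1])=[CH2:9]>>C[N:6]1[C:5](c2cccc(C(F)(F)F)c2)=[CH:2][CH2:1][CH2:9]1`

`C[Si](C)(C)[C-:5]([CH:2]=[CH2:1])[N+:6](C)=[CH2:9]>>C[Si](C)(C)[C:5]1=[CH:2][CH2:1][CH2:9][N:6]1C`

The two reactions shown share their class: either one, taken from left to right as drawn, is a 1,5-electrocyclisation of a C-vinyl azomethine ylide.

Both reactions begin from the same open chain of five labelled atoms, C1, C2, C5, N6 and C9, and both end in the same ring skeleton. On the left-hand side of the 3-(trifluoromethyl)phenyl member and of the trimethylsilyl member alike, C1 and C2 form a terminal vinyl unit joined by a double bond. C2 is bound to C5, which carries a formal negative charge. C5 is bound to N6, which carries a formal positive charge and a methyl group, and N6 is joined by a double bond to the methylene carbon C9. The right-hand side of each member is a neutral five-membered ring, with its atoms in the order N6, C5, C2, C1, C9. The right-hand side has one bond that the left-hand side lacks: C9-C1 forms and closes the ring. No connection between atoms is gone. C5-C2 rises to a double bond. N6-C9 and C2-C1 each drop to a single bond. The one group that is changed stands directly on C5, an atom whose bonds change, on both sides of each reaction. In the 3-(trifluoromethyl)phenyl member a carbon of the aryl ring is bound to C5, and in the trimethylsilyl member a silicon atom is.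

The structures of reactants and products were optimised once, at B3LYP-D3(BJ)/def2-SVP, and both levels use them; either member's reaction energy is a difference between the reactant and the product, each at its lowest located minimum: right-hand side less left-hand side; only the level changes; the reaction energies stay electronic and in the gas phase; a difference of 1.0 kcal/mol or less is too close to call; above that, the lower reaction energy is the more negative or less positive one.

For the reaction energy at B3LYP/def2-SVP the calculation returns -38.9 kcal/mol for the 3-(trifluoromethyl)phenyl member and -41.7 kcal/mol for the trimethylsilyl member; the difference comes to 2.8 kcal/mol, and the lower value belongs to the trimethylsilyl member.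

At B3LYP-D3(BJ)/def2-SVP the reaction energy of the 3-(trifluoromethyl)phenyl member is -38.1 kcal/mol and that of the trimethylsilyl member -41.0 kcal/mol, so that the trimethylsilyl member lies 2.9 kcal/mol lower.

On paper, the trimethylsilyl member's reaction forwards and the 3-(trifluoromethyl)phenyl member's backwards add up to an exchange, whose energy is the trimethylsilyl member's reaction energy less the 3-(trifluoromethyl)phenyl member's.

As the level changes, the 3-(trifluoromethyl)phenyl member's reaction energy shifts by +0.8 kcal/mol, the trimethylsilyl member's by +0.7 kcal/mol; that takes the difference from -2.8 kcal/mol to -2.9 kcal/mol: a change of 0.1 kcal/mol.

The count for this class covers 122 pairs built from 78 reactions: a pair's difference changes by a median of 0.2 kcal/mol, against 0.6 kcal/mol for a reaction energy alone, both as sizes; in eight pairs out of ten the change is 0.7 kcal/mol or less; of 107 pairs with a lower member at B3LYP/def2-SVP, that member is still the lower at B3LYP-D3(BJ)/def2-SVP in 105, the other one in none, and the call is too close in 2; this pair was itself counted.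

For a pair of the class that was not counted, take the difference at B3LYP-D3(BJ)/def2-SVP to be its value at B3LYP/def2-SVP: within 0.7 kcal/mol of that value eight times out of ten; the lower member stays the lower in 105 of 107 pairs that can be ranked; one reaction energy alone shifts by 0.6 kcal/mol in the median, at least double the 0.2 kcal/mol of a difference; what is measured is the change of level, not the error of either level.

This pair: a change of 0.1 kcal/mol in the difference, within the 0.7 kcal/mol that covers eight pairs in ten; at B3LYP/def2-SVP as at B3LYP-D3(BJ)/def2-SVP, the lower reaction energy belongs to the trimethylsilyl member.

How often such an estimate holds was counted on some computed cases of the class; for further cases it may hold less often.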